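In `CC[C:5](=[CH2:4])/[CH:10]=[CH:11]\[CH:9]=[CH:2]/[CH3:8]>>CC/[C:5]([CH3:4])=[CH:10]/[CH:11]=[CH:9]\[CH:2]=[CH2:8]`, the bond to be made is H8-C4 and the bond to be broken is H8-C8. As drawn, from left to right, this step is a [1,7]-sigmatropic hydrogen shift. The reactant, `[CH2:4]=[C:5](/[CH:10]=[CH:11]\[CH:9]=[CH:2]/[CH3:8])CC`, is an open-chain triene. Its three carbon-carbon double bonds, C5-C4, C11-C10 and C2-C9, stand in one conjugated row, joined by the single bonds C10-C5 and C9-C11. At one terminus of this row lies C4, a methylene carbon that bears two hydrogens and is bonded to C5. C5 carries an ethyl group, which takes no part in any of the bond changes. C10, C11, C9 and C2 each bear one hydrogen. At the other terminus, C2 holds C8, a methyl carbon, and H8 is one of the three hydrogens on C8. The double bonds C11-C10 and C2-C9 are both drawn cis. H8 leaves C8 and ends on C4, and these two carbons are the outer atoms of a chain of seven carbons: C8, C2, C9, C11, C10, C5, C4. In the same step, C8-C2, C9-C11 and C10-C5 rise to double bonds, while C2-C9, C11-C10 and C5-C4 drop to single bonds. The product, `[CH2:8]=[CH:2]/[CH:9]=[CH:11]\[CH:10]=[C:5](/[CH3:4])CC`, is again an open-chain triene. C8 is now a methylene terminus with two hydrogens, and C4 is now a methyl carbon holding the former H8. C5 now bears the ethyl group and that methyl group, and the methyl group is drawn cis to C11 across C10-C5. The new double bond C9-C11 is drawn cis. The geometries come from B3LYP-D3(BJ)/def2-SVP; the barriers, electronic energies in the gas phase, count from the reactant at its lowest located minimum. From B3LYP-D3(BJ)/def2-SVP to B3LYP-D3(BJ)/def2-TZVP this step's barrier goes from 19.7 kcal/mol to 21.9 kcal/mol: by +2.2 kcal/mol. Eight of ten of the 210 steps of its class computed alike show a move between +1.7 kcal/mol and +2.8 kcal/mol, with a median of +2.2 kcal/mol: this step lies inside that span. The barrier at B3LYP-D3(BJ)/def2-SVP with the class's median added came within 0.6 kcal/mol of the barrier at B3LYP-D3(BJ)/def2-TZVP in eight of ten or more of these steps: allow for as much on a next step of the class. For this step too the sum came within the allowance: 21.9 kcal/mol, 0.0 kcal/mol from its barrier at B3LYP-D3(BJ)/def2-TZVP; without the median added the miss is 2.2 kcal/mol; this step is one of the 210 steps counted.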